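What sits on the atoms that react? The drawing settles that: `[CH2:6]=[CH:3][CH:9]=[CH2:4].CC[C:7](C=O)=[CH2:8]>>CC[C@:7]1(C=O)[CH2:4][CH:9]=[CH:3][CH2:6][CH2:8]1`. C7 carries an ethyl group and a formyl group, while C8 is a bare methylene end. The chain C6, C3, C9, C4 carries no substituent, and its ends C6 and C4 are methylene ends too. What has to change? C6-C8 forms and C4-C7 forms, so a six-membered ring closes. C3-C9 rises to a double bond, C6-C3 drops to a single bond, C9-C4 drops to a single bond, and C8-C7 drops to a single bond. The step drawn here, read from left to right, is a Diels-Alder reaction. The saddle point in question is exo, with the formyl group s-cis to the reacting C8-C7 double bond.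

What should the barrier be, judged from the structures alone? The forecaster reasoned that the formyl group would lower the alkene's empty orbital and make the alkene a good partner. It reasoned that the ethyl group on C7 would push the barrier back up, since the new C4-C7 bond would create a fully substituted carbon. And what of the energy released? The forecaster argued that trading pi bonds for sigma bonds should run strongly downhill. The forecaster judged that lost conjugation between the carbonyl group and the alkene would trim that release. It expected the fully substituted carbon to trim it as well.

What terms does a figure need? Unless the sentence names something else, read every energy as electronic energy at ωB97M-V/def2-TZVP on geometries from B3LYP-D3(BJ)/def2-SVP in the gas phase and every barrier as measured from the separated molecules. On that footing the calculation finds a 19.9 kcal/mol barrier in electronic energy above the separated molecules at ωB97M-V/def2-TZVP//B3LYP-D3(BJ)/def2-SVP in the gas phase. The blind forecast of 22.5 kcal/mol for the barrier in electronic energy above the separated molecules at ωB97M-V/def2-TZVP//B3LYP-D3(BJ)/def2-SVP in the gas phase was 2.6 kcal/mol too high.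

Is that the barrier, though, once the molecules vibrate? Zero-point energy is the vibrational energy that a molecule keeps even in its lowest state. With that term in place the step shows a 21.9 kcal/mol barrier in electronic energy with zero-point energy above the separated molecules at ωB97M-V/def2-TZVP//B3LYP-D3(BJ)/def2-SVP in the gas phase. Next comes a 21.0 kcal/mol barrier in enthalpy above the separated molecules at ωB97M-V/def2-TZVP//B3LYP-D3(BJ)/def2-SVP in the gas phase. Free energy asks for two further choices, the treatment of low modes and the standard state. The harmonic treatment brings a 34.3 kcal/mol barrier in free energy (harmonic, 1 atm) above the separated molecules at ωB97M-V/def2-TZVP//B3LYP-D3(BJ)/def2-SVP in the gas phase. The other treatment of low modes brings a 34.7 kcal/mol barrier in free energy (low modes after Grimme, 1 atm) above the separated molecules at ωB97M-V/def2-TZVP//B3LYP-D3(BJ)/def2-SVP in the gas phase. Changing the standard state brings a 32.4 kcal/mol barrier in free energy (harmonic, 1 M) above the separated molecules at ωB97M-V/def2-TZVP//B3LYP-D3(BJ)/def2-SVP in the gas phase and a 32.8 kcal/mol barrier in free energy (low modes after Grimme, 1 M) above the separated molecules at ωB97M-V/def2-TZVP//B3LYP-D3(BJ)/def2-SVP in the gas phase.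

What if the geometries stay and the method changes? With the saddle point and the minima on both sides kept as optimised at B3LYP-D3(BJ)/def2-SVP, the barrier in electronic energy above the separated molecules in the gas phase comes to 12.8 kcal/mol at B3LYP-D3(BJ)/def2-SVP, 11.8 kcal/mol at B3LYP-D3(BJ)/6-31G(d), 16.3 kcal/mol at B3LYP-D3(BJ)/def2-TZVP, 15.2 kcal/mol at M06-2X/6-31G(d) and 19.9 kcal/mol at ωB97M-V/def2-TZVP. Two of those figures can also be read as shifts. With B3LYP-D3(BJ)/def2-SVP as the reference, B3LYP-D3(BJ)/def2-TZVP//B3LYP-D3(BJ)/def2-SVP gives a barrier, counted from the separated molecules, that is 3.5 kcal/mol higher, in electronic energy in the gas phase. With B3LYP-D3(BJ)/def2-SVP as the reference, M06-2X/6-31G(d)//B3LYP-D3(BJ)/def2-SVP gives a barrier, counted from the separated molecules, that is 2.4 kcal/mol higher, in electronic energy in the gas phase.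

Where does the step lead? The geometry's own level gives a reaction energy of -41.7 kcal/mol in electronic energy between the minima at the two ends of the path at B3LYP-D3(BJ)/def2-SVP in the gas phase. The path ends with a reaction energy of -44.7 kcal/mol in electronic energy between the minima at the two ends of the path at ωB97M-V/def2-TZVP//B3LYP-D3(BJ)/def2-SVP in the gas phase. The separated molecules show a reaction energy of -42.8 kcal/mol in electronic energy between the separate, relaxed molecules of the two sides at ωB97M-V/def2-TZVP//B3LYP-D3(BJ)/def2-SVP in the gas phase. The blind forecast of -36.0 kcal/mol for the reaction energy in electronic energy between the separate, relaxed molecules of the two sides at ωB97M-V/def2-TZVP//B3LYP-D3(BJ)/def2-SVP in the gas phase was 6.8 kcal/mol too high.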